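Both paths begin from the same two molecules, the open chain `[CH2-][N+]#CCC` and the methyl-substituted cyclopropene `CC1=CC1`. With labels they read `CC[C:6]#[N+:7][CH2-:4]` and `C[C:8]1=[CH:5]C1`. In the chain, C4 is a methylene end with a formal negative charge, N7 carries the formal positive charge, and C6 is triply bonded to N7 and bears the ethyl group. In the ring, C8 bears the methyl group, C5 bears a hydrogen, and the remaining ring carbon is a methylene. C5-C8 is the double bond of that ring, and on either path it drops to a single bond, while C6-N7 drops from a triple to a double bond. Each path also joins the two outer atoms of the chain's C4, N7, C6 unit to the two alkene carbons in the same step. Either product is neutral, holds a five-membered ring containing the nitrogen, and keeps the three-membered ring fused to it.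

Where, then, do the paths part? They part over which chain atom goes to which alkene carbon. On the methyl-bearing carbon at unsubstituted carbon path, the reaction is `CC[C:6]#[N+:7][CH2-:4].C[C:8]1=[CH:5]C1>>CC[C:6]1=[N:7][CH2:4][C@@:8]2(C)C[C@@H:5]12`: C6-C5 forms, C4-C8 forms, and the product is `CCC1=NC[C@@]2(C)C[C@@H]12`. On the methyl-bearing carbon at substituted carbon path, the reaction is `CC[C:6]#[N+:7][CH2-:4].C[C:8]1=[CH:5]C1>>CC[C:6]1=[N:7][CH2:4][C@H:5]2C[C@@:8]12C`: C6-C8 forms, C4-C5 forms, and the product is `CC[C:6]1=[N:7][CH2:4][C@H:5]2C[C@@:8]12C`. In the one product, the methyl-bearing ring-fusion carbon is bonded to the methylene C4; in the other, it is bonded to C6, the carbon bearing the ethyl group. Two questions stay open. What do the two transition states look like? And how high is each barrier?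

Take the methyl-bearing carbon at unsubstituted carbon path. What separates C6 from C5 and C4 from C8 at its transition state? The optimised structure has lengths of 2.51 Å for C6-C5 and 2.59 Å for C4-C8 at the transition state of the methyl-bearing carbon at unsubstituted carbon path. How far have these two bonds come? By bond order is meant the Wiberg bond order in the IAO basis, at B3LYP-D3(BJ)/def2-SVP. On that measure, C6-C5 has made 18% of its change in bond order at the transition state of the methyl-bearing carbon at unsubstituted carbon path, and C4-C8 has made 17% of its change in bond order.

Now the methyl-bearing carbon at substituted carbon path, with the partners of C6 and C4 exchanged. How long are C6-C8 and C4-C5 at its transition state? The optimised structure there has lengths of 2.49 Å for C6-C8 and 2.61 Å for C4-C5 at the transition state of the methyl-bearing carbon at substituted carbon path. On the same measure, C6-C8 has made 18% of its change in bond order, and C4-C5 has made 17% of its change in bond order.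

How high are the two barriers? Barriers are counted from the separated molecules; unless something else is named they are given in electronic energy, in the gas phase, at ωB97M-V/def2-TZVP//B3LYP-D3(BJ)/def2-SVP. In the calculation, the barrier in electronic energy above the separated molecules at ωB97M-V/def2-TZVP//B3LYP-D3(BJ)/def2-SVP in the gas phase on the methyl-bearing carbon at unsubstituted carbon path, 3.9 kcal/mol, and that on the methyl-bearing carbon at substituted carbon path, 3.5 kcal/mol, are about the same.

How wide is the gap between them? The barrier in electronic energy above the separated molecules at ωB97M-V/def2-TZVP//B3LYP-D3(BJ)/def2-SVP in the gas phase of the methyl-bearing carbon at substituted carbon path and that of the methyl-bearing carbon at unsubstituted carbon path lie 0.4 kcal/mol apart, which counts as about the same.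

Can one path be named over the other on these numbers? The methyl-bearing carbon at substituted carbon path and the methyl-bearing carbon at unsubstituted carbon path lie too close to name a winner.

What do the two sides come to once both new bonds are in place? The reaction energy in electronic energy between the separate, relaxed molecules of the two sides at ωB97M-V/def2-TZVP//B3LYP-D3(BJ)/def2-SVP in the gas phase on the methyl-bearing carbon at unsubstituted carbon path, -102.7 kcal/mol, and that on the methyl-bearing carbon at substituted carbon path, -102.7 kcal/mol, are about the same.

That leaves the transition states themselves. Do the two new bonds of one structure differ in length? C6-C5 at the transition state of the methyl-bearing carbon at unsubstituted carbon path, 2.51 Å, is shorter than C4-C8, 2.59 Å. C6-C8 at the transition state of the methyl-bearing carbon at substituted carbon path, 2.49 Å, is shorter than C4-C5, 2.61 Å.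

Do they differ in progress as well? At the transition state of the methyl-bearing carbon at unsubstituted carbon path, C6-C5 and C4-C8 are about equally far along. At the transition state of the methyl-bearing carbon at substituted carbon path, C6-C8 and C4-C5 are about equally far along.

Where do these structures stand on the way from the two molecules to the bicyclic products? The transition state is early in both paths.

One question remains: what do the barriers come to at the geometry's own level? The barrier in electronic energy above the separated molecules at B3LYP-D3(BJ)/def2-SVP in the gas phase on the methyl-bearing carbon at unsubstituted carbon path, 1.4 kcal/mol, and that on the methyl-bearing carbon at substituted carbon path, 1.0 kcal/mol, are about the same.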